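`COC(OC)[C:5](=[O:3])/[CH:6]=[C:9](/C)[O:8][CH:4]=O`

The formyl carbon C4 is bonded to O8, and O8 sits on C9, which also carries a methyl group. C9 is double-bonded to C6, a carbon bearing one hydrogen. C6 is joined to C5, the carbonyl carbon that holds O3 and bears the dimethoxymethyl group. The step as drawn is `COC(OC)[C:5](=[O:3])/[CH:6]=[C:9](/C)[O:8][CH:4]=O>>COC(OC)/[C:5]([O:3][CH:4]=O)=[CH:6]/[C:9](C)=[O:8]`.

The step drawn here, read from left to right, is a 1,5-shift of an acyl group between the two oxygens of an enol ester of a 1,3-dicarbonyl compound.

Setting the two sides against each other, O3-C4 forms and O8-C4 breaks. C5-C6 rises to a double bond, as does C9-O8, and O3-C5 and C6-C9 each drop to a single bond. Two questions remain open, and the drawing settles neither. How high is the barrier to this step at each level of theory? What reaction energy separates the two minima at each of those levels?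

The saddle point and the minima on both sides were optimised at B3LYP-D3(BJ)/def2-SVP, and every other level named in this discussion is a single point on those geometries. Here the level is B3LYP-D3(BJ)/def2-SVP in the gas phase, energies are told in electronic energy and a barrier is measured from the reactant at its lowest located minimum, save where something else is named. The barrier comes first, level by level: keeping the structures of the saddle point and of the minima on both sides as B3LYP-D3(BJ)/def2-SVP gave them, the barrier in electronic energy above the reactant at its lowest located minimum in the gas phase is 10.6 kcal/mol at B3LYP-D3(BJ)/def2-SVP, 10.3 kcal/mol at B3LYP/6-31G(d), 11.0 kcal/mol at B3LYP-D3(BJ)/def2-TZVP, 13.7 kcal/mol at M06-2X/6-311+G(d,p), 9.3 kcal/mol at PBE0-D3(BJ)/def2-SVP and 12.5 kcal/mol at ωB97X-D/def2-TZVP.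

Now the two minima. The level of the optimisation yields a reaction energy of -1.4 kcal/mol in electronic energy between the reactant and the product, each at its lowest located minimum at B3LYP-D3(BJ)/def2-SVP in the gas phase. The first single point supplies a reaction energy of -0.7 kcal/mol in electronic energy between the reactant and the product, each at its lowest located minimum at B3LYP/6-31G(d)//B3LYP-D3(BJ)/def2-SVP in the gas phase. Beside it stands a reaction energy of -0.6 kcal/mol in electronic energy between the reactant and the product, each at its lowest located minimum at B3LYP-D3(BJ)/def2-TZVP//B3LYP-D3(BJ)/def2-SVP in the gas phase. The three levels with other functionals then give, in turn, a reaction energy of -1.3 kcal/mol in electronic energy between the reactant and the product, each at its lowest located minimum at M06-2X/6-311+G(d,p)//B3LYP-D3(BJ)/def2-SVP in the gas phase. Next comes a reaction energy of -1.5 kcal/mol in electronic energy between the reactant and the product, each at its lowest located minimum at PBE0-D3(BJ)/def2-SVP//B3LYP-D3(BJ)/def2-SVP in the gas phase. The series closes with a reaction energy of -1.0 kcal/mol in electronic energy between the reactant and the product, each at its lowest located minimum at ωB97X-D/def2-TZVP//B3LYP-D3(BJ)/def2-SVP in the gas phase.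

How far does each barrier stand from the value at the level of the optimisation? The question is taken in the same order, beginning with the two levels that share the functional of the optimisation. For the first of them, set against B3LYP-D3(BJ)/def2-SVP, B3LYP/6-31G(d)//B3LYP-D3(BJ)/def2-SVP moves the barrier, counted from the reactant at its lowest located minimum, by 0.3 kcal/mol: the two values count as about the same (this shift includes the effect of dropping the dispersion correction); both barriers are in electronic energy in the gas phase. For the second, set against B3LYP-D3(BJ)/def2-SVP, B3LYP-D3(BJ)/def2-TZVP//B3LYP-D3(BJ)/def2-SVP moves the barrier, counted from the reactant at its lowest located minimum, by 0.4 kcal/mol: the two values count as about the same; both barriers are in electronic energy in the gas phase. The three other functionals come next. Beginning with the first of these, set against B3LYP-D3(BJ)/def2-SVP, M06-2X/6-311+G(d,p)//B3LYP-D3(BJ)/def2-SVP raises the barrier, counted from the reactant at its lowest located minimum, by 3.1 kcal/mol; both barriers are in electronic energy in the gas phase. For the second of the three, set against B3LYP-D3(BJ)/def2-SVP, PBE0-D3(BJ)/def2-SVP//B3LYP-D3(BJ)/def2-SVP lowers the barrier, counted from the reactant at its lowest located minimum, by 1.3 kcal/mol; both barriers are in electronic energy in the gas phase. The comparison ends with the third: set against B3LYP-D3(BJ)/def2-SVP, ωB97X-D/def2-TZVP//B3LYP-D3(BJ)/def2-SVP raises the barrier, counted from the reactant at its lowest located minimum, by 1.9 kcal/mol; both barriers are in electronic energy in the gas phase.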